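Across `N#CC[C:3]1=[CH:6][C:9](=O)[C@@H:2]1Cl>>N#CC/[C:3]([CH:6]=[C:9]=O)=[CH:2]\Cl`, one bond has to break, C9-C2, and no bond between previously unconnected atoms has to form. C9-C6 rises to a double bond, C3-C2 rises to a double bond, and C6-C3 drops to a single bond. The four-membered ring of the reactant, made up of C2, C3, C6 and C9, opens as a result. C9 keeps its oxygen, C2 keeps its chlorine, and C3 keeps the methylene group that carries the cyano group.

The step drawn here, read from left to right, is an electrocyclic ring opening of a cyclobutenone to a vinylketene.

The saddle point and the minima on both sides of it were optimised at B3LYP-D3(BJ)/def2-SVP, and every other level discussed here is a single point on those structures. Two questions stand open. How high is the barrier to breaking C9-C2, and how far does that number differ from one level to another? What sign does the reaction energy take at each level?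

Unless something else is named, an energy here is an electronic energy at B3LYP-D3(BJ)/def2-SVP in the gas phase, and a barrier is counted from the reactant at its lowest located minimum. The account starts with the level of the geometry itself. The calculation gives a 23.8 kcal/mol barrier in electronic energy above the reactant at its lowest located minimum at B3LYP-D3(BJ)/def2-SVP in the gas phase. The two ends of the step are separated by a -3.7 kcal/mol reaction energy in electronic energy between the separate, relaxed molecules of the two sides at B3LYP-D3(BJ)/def2-SVP in the gas phase.

Three further levels remain. The first change touches the basis set alone. Single points on the saddle point and the reactant return a 22.8 kcal/mol barrier in electronic energy above the reactant at its lowest located minimum at B3LYP-D3(BJ)/def2-TZVP//B3LYP-D3(BJ)/def2-SVP in the gas phase. For the two ends of the step, the corresponding result is a -5.1 kcal/mol reaction energy in electronic energy between the separate, relaxed molecules of the two sides at B3LYP-D3(BJ)/def2-TZVP//B3LYP-D3(BJ)/def2-SVP in the gas phase. In electronic energy in the gas phase, the change from B3LYP-D3(BJ)/def2-SVP to B3LYP-D3(BJ)/def2-TZVP//B3LYP-D3(BJ)/def2-SVP moves the barrier, counted from the reactant at its lowest located minimum, by 1.0 kcal/mol, which counts as about the same.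

With that basis set kept, the next change is one of functional. The saddle point now comes out with a 25.5 kcal/mol barrier in electronic energy above the reactant at its lowest located minimum at PBE0-D3(BJ)/def2-TZVP//B3LYP-D3(BJ)/def2-SVP in the gas phase. The two ends of the step are separated by a -0.4 kcal/mol reaction energy in electronic energy between the separate, relaxed molecules of the two sides at PBE0-D3(BJ)/def2-TZVP//B3LYP-D3(BJ)/def2-SVP in the gas phase. In electronic energy in the gas phase, the change from B3LYP-D3(BJ)/def2-SVP to PBE0-D3(BJ)/def2-TZVP//B3LYP-D3(BJ)/def2-SVP raises the barrier, counted from the reactant at its lowest located minimum, by 1.6 kcal/mol.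

The remaining level carries a different functional and a different basis set. Its single points yield a 28.3 kcal/mol barrier in electronic energy above the reactant at its lowest located minimum at ωB97X-D/6-311+G(d,p)//B3LYP-D3(BJ)/def2-SVP in the gas phase. Between the two ends of the step stands a 1.3 kcal/mol reaction energy in electronic energy between the separate, relaxed molecules of the two sides at ωB97X-D/6-311+G(d,p)//B3LYP-D3(BJ)/def2-SVP in the gas phase. In electronic energy in the gas phase, the change from B3LYP-D3(BJ)/def2-SVP to ωB97X-D/6-311+G(d,p)//B3LYP-D3(BJ)/def2-SVP raises the barrier, counted from the reactant at its lowest located minimum, by 4.5 kcal/mol.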